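I read the bonds straight off the drawing: `C[CH:6]=[N+:9]=[N-:5].c1ccc(N=[C:3]=[S:4])cc1>>C[C@@H:6]1[N:9]=[N:5][S:4]/[C:3]1=N/c1ccccc1`. Two bonds have to form, C6-C3 and N5-S4. C6-N9 drops to a single bond. C3-S4 drops to a single bond as well. The atoms C6, N9, N5, S4 and C3 close a ring of five atoms in `C[C@@H:6]1[N:9]=[N:5][S:4]/[C:3]1=N/c1ccccc1`, and the nitrogen with the phenyl ring stays outside it, on C3. The step drawn here, read from left to right, is a 1,3-dipolar cycloaddition of a diazo compound to an isothiocyanate.

That makes one saddle point, and I want its height. How high is it? What exactly do I mean when I say "the barrier"? How far does each kind of energy move that number? What do other levels give on the same geometries?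

I fix my ground rules now: unless something else is named, an energy here is an electronic energy at ωB97M-V/def2-TZVP on geometries from B3LYP-D3(BJ)/def2-SVP in the gas phase and a barrier is counted from the separated molecules. The calculation gives this saddle point a barrier that comes to 13.7 kcal/mol above the separated molecules, in electronic energy at ωB97M-V/def2-TZVP//B3LYP-D3(BJ)/def2-SVP in the gas phase. That is my bare electronic number, and I go through the kinds of energy one at a time from here.

Zero-point energy is the vibrational energy that a molecule keeps even in its lowest vibrational state. With that term included, I write down a barrier that comes to 14.9 kcal/mol above the separated molecules, in electronic energy with zero-point energy at ωB97M-V/def2-TZVP//B3LYP-D3(BJ)/def2-SVP in the gas phase. At B3LYP-D3(BJ)/def2-SVP in the gas phase, electronic energy with zero-point energy in place of electronic energy raises the barrier, counted from the separated molecules, by 1.2 kcal/mol.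

Next I get a barrier that comes to 14.2 kcal/mol above the separated molecules, in enthalpy at ωB97M-V/def2-TZVP//B3LYP-D3(BJ)/def2-SVP in the gas phase. At B3LYP-D3(BJ)/def2-SVP in the gas phase, enthalpy in place of electronic energy moves the barrier, counted from the separated molecules, by 0.5 kcal/mol: the two values count as about the same.

The saddle point then stands at a barrier that comes to 28.2 kcal/mol above the separated molecules, in free energy (harmonic, 1 atm) at ωB97M-V/def2-TZVP//B3LYP-D3(BJ)/def2-SVP in the gas phase. At B3LYP-D3(BJ)/def2-SVP in the gas phase, free energy (harmonic, 1 atm) in place of electronic energy raises the barrier, counted from the separated molecules, by 14.5 kcal/mol.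

Now I change the treatment of the low modes. I note a barrier that comes to 28.4 kcal/mol above the separated molecules, in free energy (low modes after Grimme, 1 atm) at ωB97M-V/def2-TZVP//B3LYP-D3(BJ)/def2-SVP in the gas phase. At B3LYP-D3(BJ)/def2-SVP in the gas phase, free energy (low modes after Grimme, 1 atm) in place of electronic energy raises the barrier, counted from the separated molecules, by 14.7 kcal/mol.

The standard state is the last thing I change. I go back to the harmonic treatment and find a barrier that comes to 26.3 kcal/mol above the separated molecules, in free energy (harmonic, 1 M) at ωB97M-V/def2-TZVP//B3LYP-D3(BJ)/def2-SVP in the gas phase. At B3LYP-D3(BJ)/def2-SVP in the gas phase, free energy (harmonic, 1 M) in place of electronic energy raises the barrier, counted from the separated molecules, by 12.6 kcal/mol. With the low modes treated after Grimme, I find a barrier that comes to 26.5 kcal/mol above the separated molecules, in free energy (low modes after Grimme, 1 M) at ωB97M-V/def2-TZVP//B3LYP-D3(BJ)/def2-SVP in the gas phase. At B3LYP-D3(BJ)/def2-SVP in the gas phase, free energy (low modes after Grimme, 1 M) in place of electronic energy raises the barrier, counted from the separated molecules, by 12.8 kcal/mol.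

Now I hold the geometries fixed and change the level. With the saddle point and the minima on both sides kept as optimised at B3LYP-D3(BJ)/def2-SVP, the barrier in electronic energy above the separated molecules in the gas phase comes to 11.9 kcal/mol at B3LYP-D3(BJ)/def2-SVP, 11.9 kcal/mol at M06-2X/6-31G(d), 15.9 kcal/mol at ωB97X-D/def2-TZVP and 13.7 kcal/mol at ωB97M-V/def2-TZVP. How far does each level move the number from the geometry's own level? Going from B3LYP-D3(BJ)/def2-SVP to M06-2X/6-31G(d)//B3LYP-D3(BJ)/def2-SVP, in electronic energy in the gas phase, moves the barrier, counted from the separated molecules, by 0.0 kcal/mol: the two values count as about the same. Going from B3LYP-D3(BJ)/def2-SVP to ωB97X-D/def2-TZVP//B3LYP-D3(BJ)/def2-SVP, in electronic energy in the gas phase, raises the barrier, counted from the separated molecules, by 4.0 kcal/mol.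

Where does the step lead? It ends in the ring I drew at the start. The step has a reaction energy of -3.1 kcal/mol between the minima at the two ends of the path, in electronic energy at B3LYP-D3(BJ)/def2-SVP in the gas phase. The calculation also reaches a reaction energy of -13.0 kcal/mol between the minima at the two ends of the path, in electronic energy at ωB97M-V/def2-TZVP//B3LYP-D3(BJ)/def2-SVP in the gas phase.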